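`C[C:5]1=[C:2](c2ccncc2)[CH2:3][N:8]=[N:7][CH2:9]1`

Two bonds have to be broken, C3-N8 and C9-N7, in the step drawn as `C[C:5]1=[C:2](c2ccncc2)[CH2:3][N:8]=[N:7][CH2:9]1>>C[C:5]([C:2](c1ccncc1)=[CH2:3])=[CH2:9].[N:8]#[N:7]`. The step drawn here, read from left to right, is a retro-Diels-Alder loss of dinitrogen from a 3,6-dihydropyridazine to a diene. The reactant `C[C:5]1=[C:2](c2ccncc2)[CH2:3][N:8]=[N:7][CH2:9]1` is a six-membered ring of four carbons and two adjacent nitrogens, with one carbon-carbon double bond and one nitrogen-nitrogen double bond. C3 and C9 are its two methylene carbons, and each is bonded to one ring nitrogen: C3 to N8, C9 to N7. C5 carries a methyl group, and C2 carries a pyridine ring, attached through the carbon opposite the pyridine nitrogen. C3 is bonded to the pyridine-bearing C2 and C9 to the methyl-bearing C5, so the two breaking bonds are not equivalent as drawn. On the product side stand `[CH2:9]=[C:5](C)[C:2](=[CH2:3])c1ccncc1`, an open-chain diene with C3 and C9 as its methylene ends, and `[N:8]#[N:7]`, dinitrogen, made up of N7 and N8. No bond forms between atoms that were unconnected in the reactant; what is new lies in the order of bonds already present. C3-C2 rises to a double bond, and C5-C9 rises to a double bond. C2-C5 drops to a single bond. N7-N8 rises to a triple bond. In this class one molecule becomes two; a reaction energy here is the product side's energy less the reactant side's, taken between the separate, relaxed molecules of the two sides; a single level serves throughout, B3LYP-D3(BJ)/def2-SVP in the gas phase, for geometries and harmonic frequencies too. This step has an electronic reaction energy of -28.9 kcal/mol; with zero-point energy it stands at -32.8 kcal/mol: a correction of -3.9 kcal/mol. Splitting one molecule into two turns some vibrations into free motion; each vibration holds zero-point energy even at absolute zero, and the product side carries less of that energy. Over 8,144 computed steps of every class in which one molecule becomes two (up to 24 non-hydrogen atoms), around a median of -3.8 kcal/mol, four in five of the corrections lie from -5.0 kcal/mol to -2.4 kcal/mol; where no class is known, take 3.8 kcal/mol off the electronic reaction energy and keep a margin of 1.4 kcal/mol. For the 345 steps counted in this class alone the correction has a median of -4.0 kcal/mol and spans -4.3 kcal/mol to -3.7 kcal/mol in four cases of five; this step's own correction lies inside that range. With the class known, take 4.0 kcal/mol off a further step's electronic reaction energy to get the one with zero-point energy, with a margin of 0.3 kcal/mol, that range's farthest reach from its median; the two margins come from how far the corrections scatter; the error of the level itself is in neither. On this step the coarser rule gives -32.7 kcal/mol against -32.8 kcal/mol computed: 0.1 kcal/mol apart, inside the coarser rule's margin of 1.4 kcal/mol. The class's rule on this step: -28.9 kcal/mol less 4.0 kcal/mol gives -32.9 kcal/mol, 0.1 kcal/mol from the computed -32.8 kcal/mol, inside the class's margin of 0.3 kcal/mol; on this step neither rule is the closer. On the same geometries the more reliable ωB97M-V/def2-TZVP gives this step an electronic reaction energy of -34.7 kcal/mol.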